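A student asks: seven aldehydes meet one diene, so how do their barriers compare, and what changes along with them?

How high does each group put the barrier, and do the reaction energy and the evenness of the bond changes vary with it? Let us begin with one member as drawn: `C/[CH:8]=[CH:9]/[CH:7]=[CH2:4].COCC[CH:5]=[O:2]>>COCC[C@@H:5]1[C@H:8](C)[CH:9]=[CH:7][CH2:4][O:2]1`. The diene `C/[CH:8]=[CH:9]/[CH:7]=[CH2:4]` meets the aldehyde `COCC[CH:5]=[O:2]`. All seven members share this core. Two bonds form, C8-C5 and C4-O2, and the reacting atoms form a ring of six atoms: C8, C9, C7 and C4 from the diene, C5 and O2 from the aldehyde. C5-O2 drops to a single bond. In the diene, C8-C9 drops to a single bond, C7-C4 drops to a single bond, and C9-C7 rises to a double bond. The methyl group stays on C8 throughout.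

What differs, then? The diene is the same each time, and every aldehyde has a methylene bonded to C5. The varied group sits on that methylene, one carbon away from C5 and outside the ring of reacting atoms. The drawings sort the groups by the atom attached to the methylene. Carbon is attached in three members: the methoxymethyl chain, the 4-bromophenyl ring of `O=CCc1ccc(Br)cc1` and the pentafluorophenyl ring of `O=CCc1c(F)c(F)c(F)c(F)c1F`. Oxygen is attached in three others: methoxycarbonyloxy in `COC(=O)OCC=O`, ethoxy in `CCOCC=O` and isopropoxy in `CC(C)OCC=O`. Fluorine is attached in the fluoro member, `O=CCF`.

Now to the energies, with one convention first: what follows is electronic energy at ωB97M-V/def2-TZVP on geometries from B3LYP-D3(BJ)/def2-SVP in the gas phase, with each barrier counted from the separated molecules, wherever nothing else is named.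

We begin with the chain and one of the rings: the barrier in electronic energy above the separated molecules at ωB97M-V/def2-TZVP//B3LYP-D3(BJ)/def2-SVP in the gas phase for the methoxymethyl member, 28.2 kcal/mol, is higher than that for the 4-bromophenyl member, 24.3 kcal/mol. Next, an oxygen-attached group stands beside the other ring: the barrier in electronic energy above the separated molecules at ωB97M-V/def2-TZVP//B3LYP-D3(BJ)/def2-SVP in the gas phase for the methoxycarbonyloxy member, 23.5 kcal/mol, and that for the pentafluorophenyl member, 24.0 kcal/mol, are about the same. The fluoro and ethoxy groups form the next pair: the barrier in electronic energy above the separated molecules at ωB97M-V/def2-TZVP//B3LYP-D3(BJ)/def2-SVP in the gas phase for the fluoro member, 23.3 kcal/mol, is lower than that for the ethoxy member, 25.4 kcal/mol. The isopropoxy group comes with a 25.3 kcal/mol barrier in electronic energy above the separated molecules at ωB97M-V/def2-TZVP//B3LYP-D3(BJ)/def2-SVP in the gas phase for the isopropoxy member. Across the seven, the calculation finds a range of 4.9 kcal/mol between the lowest and the highest value of the barrier in electronic energy above the separated molecules at ωB97M-V/def2-TZVP//B3LYP-D3(BJ)/def2-SVP in the gas phase in the series.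

What about the reaction energy from member to member? The three carbon-attached groups come with a reaction energy for the methoxymethyl member of -26.1 kcal/mol in electronic energy between the separate, relaxed molecules of the two sides at ωB97M-V/def2-TZVP//B3LYP-D3(BJ)/def2-SVP in the gas phase, a reaction energy for the 4-bromophenyl member of -26.9 kcal/mol in electronic energy between the separate, relaxed molecules of the two sides at ωB97M-V/def2-TZVP//B3LYP-D3(BJ)/def2-SVP in the gas phase and a reaction energy for the pentafluorophenyl member of -27.2 kcal/mol in electronic energy between the separate, relaxed molecules of the two sides at ωB97M-V/def2-TZVP//B3LYP-D3(BJ)/def2-SVP in the gas phase. For the oxygen-attached groups, the computed values are a reaction energy for the methoxycarbonyloxy member of -27.7 kcal/mol in electronic energy between the separate, relaxed molecules of the two sides at ωB97M-V/def2-TZVP//B3LYP-D3(BJ)/def2-SVP in the gas phase, a reaction energy for the ethoxy member of -26.4 kcal/mol in electronic energy between the separate, relaxed molecules of the two sides at ωB97M-V/def2-TZVP//B3LYP-D3(BJ)/def2-SVP in the gas phase and a reaction energy for the isopropoxy member of -26.8 kcal/mol in electronic energy between the separate, relaxed molecules of the two sides at ωB97M-V/def2-TZVP//B3LYP-D3(BJ)/def2-SVP in the gas phase. The fluoro group has a reaction energy for the fluoro member of -28.2 kcal/mol in electronic energy between the separate, relaxed molecules of the two sides at ωB97M-V/def2-TZVP//B3LYP-D3(BJ)/def2-SVP in the gas phase.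

How far have the new bonds come at the saddle point? Here a second convention applies: bond orders are Wiberg bond orders in the IAO basis, at B3LYP-D3(BJ)/def2-SVP. In the calculation, the transition state is central in all seven members. Take the chain: C8-C5 stands at 47% of its change in bond order at the transition state of the methoxymethyl member, and C4-O2 stands at 39% of its change in bond order. Beside it, take fluorine: C8-C5 stands at 46% of its change in bond order at the transition state of the fluoro member, and C4-O2 stands at 38% of its change in bond order.

Finally, how evenly do the two bonds change in each member? The carbon-attached groups show a synchronicity of 0.91 at the transition state of the methoxymethyl member, a synchronicity of 0.87 at the transition state of the 4-bromophenyl member and a synchronicity of 0.89 at the transition state of the pentafluorophenyl member. The oxygen-attached groups show a synchronicity of 0.91 at the transition state of the methoxycarbonyloxy member, a synchronicity of 0.91 at the transition state of the ethoxy member and a synchronicity of 0.89 at the transition state of the isopropoxy member. The fluoro group shows a synchronicity of 0.91 at the transition state of the fluoro member.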